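`C[CH:1]=[O:7].C[CH:6]1C[C:2]1(O)[OH:3]`

What does the barrier of this step come to in two kinds of calculation on one set of geometries, where does the step stand in its class, and what is to be allowed for on a next step of that class?

A methyl group and a hydrogen sit on the aldehyde carbon C1, a methyl group and a hydrogen sit on the ring carbon C6, and two hydroxyl groups sit on the ring carbon C2, in the reaction `C[CH:1]=[O:7].C[CH:6]1C[C:2]1(O)[OH:3]>>C[CH:1]([OH:7])[CH:6](C)C[C:2](O)=[O:3]`. This step is classed by the bonds that change in it: a carbon-carbon bond forms, a hydrogen-oxygen bond forms, a carbon-carbon bond breaks, a hydrogen-oxygen bond breaks, a carbon-oxygen single bond becomes a double bond and a carbon-oxygen double bond becomes a single bond; the other members are steps that start from two molecules, taken from a public data set and computed anew, that share this pattern. Of a structure only the changing bonds, and which of them have an atom in common, decide on membership; 10 non-hydrogen atoms is the largest member's size.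

The first molecule is acetaldehyde, whose carbonyl group joins C1 and O7. The second is a cyclopropane made up of C6, an unlabelled methylene carbon and C2, and one of the hydroxyl groups on C2 is O3-H3. C1-C6 forms between the aldehyde carbon and the methyl-bearing ring carbon. C6-C2 breaks, so the three-membered ring opens. O3-H3 breaks and O7-H3 forms, which carries H3 from O3 to O7. C2-O3 rises to a double bond and C1-O7 drops to a single bond. At the saddle point the reacting atoms C1, C6, C2, O3, H3 and O7 form a ring of six atoms. In the open-chain product, a hydroxy carboxylic acid, C1 bears the new hydroxyl group, C6 bears C1 in place of C2, and C2 is the carboxyl carbon with O3 as its carbonyl oxygen.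

Counted from the separated molecules: electronic energies, gas phase, geometries from B3LYP-D3(BJ)/def2-SVP throughout. This step's barrier is 23.6 kcal/mol at M06-2X/def2-TZVP and 24.5 kcal/mol at ωB97M-V/def2-TZVP: it moves by +0.9 kcal/mol. In its class, 119 steps computed alike, the same change comes to +1.4 kcal/mol in the median and to between -0.2 kcal/mol and +2.2 kcal/mol in eight of ten: this step lies inside that span. The class's median move, +1.4 kcal/mol, is smaller than the allowance, so it is the allowance that counts; for a next step computed alike expect the barrier at ωB97M-V/def2-TZVP within 1.6 kcal/mol of its barrier at M06-2X/def2-TZVP plus the class's median: eight of ten or more of the counted steps lay inside. Taken as it is, this step's barrier at M06-2X/def2-TZVP misses the one at ωB97M-V/def2-TZVP by 0.9 kcal/mol; adding the median gives 25.0 kcal/mol and leaves 0.5 kcal/mol: within the allowance. This step is itself among the 119 steps counted.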